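Read from the drawn reaction, `N#Cc1cccc(/[CH:6]=[CH:3]/[CH2:2][SiH3:7])c1>>N#Cc1cccc([C@@H:6]([CH:3]=[CH2:2])[SiH3:7])c1`, a silyl group sits on the methylene carbon C2 and a benzene ring sits on the alkene carbon C6. Si7 carries three hydrogens, and C2 carries two. C3, the carbon between them, bears one hydrogen and has no other substituent. C6 also bears one hydrogen. The benzene ring has a cyano group meta to the chain. As drawn, from left to right, this step is a 1,3-silyl shift of an allylsilane.

The carbons C2, C3 and C6 make up the allyl unit of the reactant, with silicon on one end and the ring on the other. The double bond between C3 and C6 is drawn with E geometry, C2 and the ring standing on opposite sides of it. The reactant has no stereocentre. Reactant and product are isomers, with the same atoms in each.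

Four bonds change between these labelled atoms. Si7-C6 forms, and Si7-C2 breaks. C2-C3 rises to a double bond, and C3-C6 drops to a single bond. The three hydrogens stay on Si7 as drawn, and the ring and its cyano group keep their bonds throughout.

What is new in the product is the bond from silicon to the ring-bearing carbon and a terminal vinyl group made up of C3 and C2. C6 now bears the silyl group, the vinyl group, the ring and a hydrogen, four different substituents, and it is drawn as a stereocentre of one configuration.

Barriers from the reactant at its lowest located minimum, in electronic energy, in the gas phase, on geometries optimised at B3LYP-D3(BJ)/def2-SVP.

From M06-2X/def2-TZVP to ωB97M-V/def2-TZVP this step's barrier goes from 44.9 kcal/mol to 46.9 kcal/mol: by +2.0 kcal/mol. That move has a median of +1.5 kcal/mol in its class (138 steps computed alike) and runs from +1.1 kcal/mol to +2.0 kcal/mol in eight of ten: this step lies at the upper edge of that span. Add the class's median to a barrier at M06-2X/def2-TZVP: in eight of ten or more of these steps the sum lay within 0.5 kcal/mol of the barrier at ωB97M-V/def2-TZVP; on a next step of the class allow for as much. For this step too the sum came within the allowance: 46.4 kcal/mol, 0.5 kcal/mol from its barrier at ωB97M-V/def2-TZVP; without the median added the miss is 2.0 kcal/mol; this step is itself among the 138 steps counted.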